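Start at the sulfur of `C[C@H:4]([CH3:6])[S@:5](c1ccc(OC(F)(F)F)cc1)=[O:8]` and ask what you can read off as drawn. S5 carries three groups: O8 by a double bond, C4 by a single bond, and a benzene ring. That ring bears a trifluoromethoxy group para to the sulfur. C4 is the central carbon of an isopropyl group: it bears one hydrogen and a methyl group, and it is joined to C6, the second methyl carbon. Of the three hydrogens on C6, call the one that moves H6. The whole change reads `C[C@H:4]([CH3:6])[S@:5](c1ccc(OC(F)(F)F)cc1)=[O:8]>>C[CH:4]=[CH2:6].FC(F)(F)Oc1ccc([S:5][OH:8])cc1`.

The step drawn here, read from left to right, is a sulfoxide syn elimination.

How many molecules take part? The left side holds one, the right side two. Which atoms react? Follow the chain as drawn: H6 sits on C6, C6 on C4, C4 on S5, and S5 on O8, so the two ends of this chain are H6 and O8. What changes along it? The bond H6-C6 breaks, H6-O8 forms, C4-S5 breaks, and S5-O8 drops to a single bond. And what is new on the right? C6-C4 rises to a double bond in `[CH2:6]=[CH:4]C`, where C4 bears its methyl group and one hydrogen, and C6 bears two hydrogens. In `[OH:8][S:5]c1ccc(OC(F)(F)F)cc1`, O8 bears the former H6, and S5 bears just O8 and the benzene ring.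

The two barriers are taken from the reactant at its lowest located minimum; one level serves throughout, B3LYP-D3(BJ)/def2-SVP, for geometries and harmonic frequencies too; free energies are for an ideal gas at 1 atm, 298.15 K; in this class one molecule passes through the saddle point. A Gibbs free energy of activation adds to the electronic barrier the changes in zero-point energy, thermal enthalpy and, times minus the temperature, entropy. This step's barrier is 22.3 kcal/mol in electronic energy and 19.3 kcal/mol in free energy: a correction of -3.0 kcal/mol. Four in five of 71 counted steps of the class show a correction from -4.8 kcal/mol to -3.0 kcal/mol, median -4.0 kcal/mol; this step's correction lies at the upper end of that range. The rule to carry over: electronic barrier less 4.0 kcal/mol gives the barrier in free energy, within 1.0 kcal/mol for at least four in five counted steps. Applied here the rule yields 18.3 kcal/mol, the calculation 19.3 kcal/mol; that leaves 1.0 kcal/mol, which is inside the margin. With the geometries unchanged, a better level, ωB97M-V/def2-TZVP, gives this step an electronic barrier of 34.9 kcal/mol.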